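`[N-:9]=[N+:5]=[CH:1][CH2:7][NH2:2]`

The bond to make is N2-N9 and the bond to break is N2-C7, in the reaction `[N-:9]=[N+:5]=[CH:1][CH2:7][NH2:2]>>[N:9](=[N:5]/[CH:1]=[CH2:7])/[NH2:2]`. Take the left side atom by atom. N9 is the outer nitrogen and carries the formal negative charge, N5 is the middle nitrogen and carries the formal positive charge, and N5 is double-bonded to C1. C1 holds one hydrogen and is joined to the methylene carbon C7, and C7 holds the amino nitrogen N2. On the right side N2 sits on N9, N5 joins N9 to C1, and C1 and C7 share a carbon-carbon double bond. The right side carries no formal charges. The amino group starts on carbon and finishes on the outer nitrogen. The chain N9, N5, C1, C7 stays connected in that order, and the one attachment that changes is that of N2. C7 holds two hydrogens on both sides and C1 holds one on both sides, so no hydrogen changes place in the drawing. C1-N5 drops to a single bond and C1-C7 rises to a double bond. In the calculation the reacting atoms form a ring of five atoms at the transition state.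

To follow the path, note that unless something else is named, an energy here is an electronic energy at B3LYP-D3(BJ)/def2-SVP in the gas phase, and a barrier is counted from the minimum at the reactant end of the path. The bond orders are of Wiberg's kind, in the IAO basis. The two bonds to watch are N2-N9 and N2-C7, and on the path at 26% of the stretch of the path in which the bonds change the electronic energy at B3LYP-D3(BJ)/def2-SVP in the gas phase is 23.9 kcal/mol above the minimum at the reactant end of the path, with N2-N9 at 1.82 Å (bond order 0.54), N2-C7 at 1.47 Å (1.02).

Do the two bonds change together or one after the other? Along the path N2-N9 changes before N2-C7. Bond by bond, N2-N9 is half changed at 29% of the stretch of the path in which the bonds change, and N2-C7 is half changed at 60% of that stretch.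

Where does the transition state lie? The transition state lies at 60% of that stretch. Judged by how far the bond changes have come, the transition state is late.

How high is the climb to it? The calculation gives a 51.8 kcal/mol barrier in electronic energy above the minimum at the reactant end of the path at B3LYP-D3(BJ)/def2-SVP in the gas phase. Beside it stands a 53.3 kcal/mol barrier in electronic energy above the minimum at the reactant end of the path at ωB97M-V/def2-TZVP//B3LYP-D3(BJ)/def2-SVP in the gas phase.

On the other side of the saddle point N2-N9 and N2-C7 are again the bonds to watch, and at 99% of the stretch of the path in which the bonds change the electronic energy at B3LYP-D3(BJ)/def2-SVP in the gas phase is 26.5 kcal/mol above the minimum at the reactant end of the path, with N2-N9 at 1.38 Å (bond order 1.15), N2-C7 at 2.60 Å (0.08). At 99% of that stretch the path is not yet at its end: the energy there lies 11.7 kcal/mol above the minimum at the product end of the path. The calculation closes with a reaction energy in electronic energy between the minima at the two ends of the path at B3LYP-D3(BJ)/def2-SVP in the gas phase that comes to 14.8 kcal/mol.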